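Notes to self on the cycloaddition step `[CH:6]#[N+:3][O-:7].O=C1CC[CH:8]=[C:2]1Br>>O=C1CC[C@@H:8]2[CH:6]=[N:3][O:7][C@:2]12Br`. Two bonds have to be made: C6-C8 forms between the carbon end of `[CH:6]#[N+:3][O-:7]` and the unsubstituted alkene carbon of `O=C1CC[CH:8]=[C:2]1Br`, and O7-C2 forms between the oxide oxygen and the alkene carbon that carries the bromine. No bond breaks outright. As drawn, C6-N3 drops to a double bond and C8-C2 drops to a single bond. In the product `O=C1CC[C@@H:8]2[CH:6]=[N:3][O:7][C@:2]12Br` the formal charges on N3 and O7 are gone, and C8-C2 is the bond shared by the old carbocycle and the new heterocycle. C2 sits next to the carbonyl group and keeps its bromine; C8 keeps its hydrogen.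

At the saddle point the reacting atoms C6, N3, O7, C2 and C8 form a ring of five atoms. The saddle point and the minima on both sides were optimised at B3LYP-D3(BJ)/def2-SVP in the gas phase; every other level below is a single point on those structures.

Questions to keep open while reading on. How high is the barrier at the geometry's own level? How does the number differ at each of the other levels? And what about the reaction energy?

Convention for these notes: energies are given in electronic energy at B3LYP-D3(BJ)/def2-SVP in the gas phase, unless something else is named, and a barrier is counted from the separated molecules.

Starting at home, the calculation finds a barrier of 10.3 kcal/mol in electronic energy above the separated molecules at B3LYP-D3(BJ)/def2-SVP in the gas phase. The product side comes with a -36.1 kcal/mol reaction energy in electronic energy between the separate, relaxed molecules of the two sides at B3LYP-D3(BJ)/def2-SVP in the gas phase.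

Next, the same name minus the dispersion term, same basis set. Here I get a barrier of 17.0 kcal/mol in electronic energy above the separated molecules at B3LYP/def2-SVP//B3LYP-D3(BJ)/def2-SVP in the gas phase. As a shift, going from B3LYP-D3(BJ)/def2-SVP to B3LYP/def2-SVP//B3LYP-D3(BJ)/def2-SVP, in electronic energy in the gas phase, raises the barrier, counted from the separated molecules, by 6.7 kcal/mol. The reaction energy entry for my notes is a -29.8 kcal/mol reaction energy in electronic energy between the separate, relaxed molecules of the two sides at B3LYP/def2-SVP//B3LYP-D3(BJ)/def2-SVP in the gas phase.

Then the other basis set, with the dispersion term back in. The single points yield a barrier of 13.2 kcal/mol in electronic energy above the separated molecules at B3LYP-D3(BJ)/def2-TZVP//B3LYP-D3(BJ)/def2-SVP in the gas phase. Against home, going from B3LYP-D3(BJ)/def2-SVP to B3LYP-D3(BJ)/def2-TZVP//B3LYP-D3(BJ)/def2-SVP, in electronic energy in the gas phase, raises the barrier, counted from the separated molecules, by 2.9 kcal/mol. Alongside it stands a -32.4 kcal/mol reaction energy in electronic energy between the separate, relaxed molecules of the two sides at B3LYP-D3(BJ)/def2-TZVP//B3LYP-D3(BJ)/def2-SVP in the gas phase.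

The remaining level has a different name altogether. For the reaction energy it has a -46.5 kcal/mol reaction energy in electronic energy between the separate, relaxed molecules of the two sides at M06-2X/6-31G(d)//B3LYP-D3(BJ)/def2-SVP in the gas phase. For the climb to the saddle point it has a barrier of 14.2 kcal/mol in electronic energy above the separated molecules at M06-2X/6-31G(d)//B3LYP-D3(BJ)/def2-SVP in the gas phase. Written as a shift, going from B3LYP-D3(BJ)/def2-SVP to M06-2X/6-31G(d)//B3LYP-D3(BJ)/def2-SVP, in electronic energy in the gas phase, raises the barrier, counted from the separated molecules, by 3.9 kcal/mol. Outside that comparison, ωB97M-V/def2-TZVP, which benchmarks usually find more accurate, gives this step a reaction energy of -42.7 kcal/mol on the same geometries.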